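I start with the drawings. The first reaction is `Cl[C:4]1=[CH:6][CH:5]=[CH:7]C1.C1COC([CH:3]=[O:1])O1>>Cl[C@:4]12C[C@H:7]([CH:5]=[CH:6]1)[O:1][C@@H:3]2C1OCCO1`. The second is `Cl[C:4]1=[CH:6][CH:5]=[CH:7]C1.CCC[CH:3]=[O:1]>>CCC[C@H:3]1[C@:4]2(Cl)C[C@@H:7]([CH:5]=[CH:6]2)[O:1]1`. The diene `Cl[C:4]1=[CH:6][CH:5]=[CH:7]C1` is the same in both. Chlorine sits on C4, one diene end; C7 is the other end, and it carries only hydrogen. The aldehyde brings C3 and O1. Two bonds form, C4-C3 and C7-O1; C3-O1, C4-C6 and C5-C7 drop to single bonds, and C5-C6 rises to a double bond. The reacting atoms form a ring of six atoms, endo in both members.

One thing differs: the group on C3. The 1,3-dioxolan-2-yl group joins C3 through a ring carbon that carries two oxygens. The propyl group joins C3 through a chain carbon. C3 is a reacting atom, and it takes on a new bond. The change therefore sits directly on the reacting centre.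

That leaves me with open questions. How high is each barrier? How far has each new bond come? What charge sits on C3 and on O1? Where does each step end?

I take the barrier now. What follows is electronic energy at ωB97M-V/def2-TZVP on geometries from B3LYP-D3(BJ)/def2-SVP in the gas phase, with each barrier counted from the separated molecules, wherever nothing else is named. From the 1,3-dioxolan-2-yl member to the propyl member the barrier in electronic energy above the separated molecules at ωB97M-V/def2-TZVP//B3LYP-D3(BJ)/def2-SVP in the gas phase goes up by 7.5 kcal/mol, from 13.3 kcal/mol to 20.8 kcal/mol.

Next I look at each transition state. By bond order is meant the Wiberg bond order in the IAO basis, by charge the IAO charge, at B3LYP-D3(BJ)/def2-SVP. The group stands on C3, and I ask about C4-C3 next. In the 1,3-dioxolan-2-yl member, which new bond has come further? At the transition state of the 1,3-dioxolan-2-yl member, C4-C3 is further along than C7-O1. How evenly do the bonds change in each member? The synchronicity at the transition state of the 1,3-dioxolan-2-yl member, 0.76, is smaller than that at the transition state of the propyl member, 0.86. Where on the path does the saddle point stand? The transition state is central in both members. The two members are about the same in the mean share of their change in bond order that the two forming bonds have made, the charge on C4 and the charge on C7, all at the transition state.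

Now I turn to the atom that bears the group. The charge on C3 at the transition state of the propyl member, 0.16 e, is more positive than that at the transition state of the 1,3-dioxolan-2-yl member, 0.13 e. Its partner in the carbonyl comes next. The charge on O1 at the transition state of the 1,3-dioxolan-2-yl member, -0.49 e, is more negative than that at the transition state of the propyl member, -0.46 e.

Then I go to the far end of the path, the two products. The reaction energy in electronic energy between the separate, relaxed molecules of the two sides at ωB97M-V/def2-TZVP//B3LYP-D3(BJ)/def2-SVP in the gas phase for the propyl member, -12.3 kcal/mol, is higher than that for the 1,3-dioxolan-2-yl member, -17.0 kcal/mol.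

I close with the pair of barriers on the geometry's own footing. The barrier in electronic energy above the separated molecules at B3LYP-D3(BJ)/def2-SVP in the gas phase for the propyl member, 17.0 kcal/mol, is higher than that for the 1,3-dioxolan-2-yl member, 8.4 kcal/mol.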